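`CO[C@@:8]1(C)[CH:6]=[CH:4][CH2:5]1`

Which bonds between the labelled atoms C8, C6, C4 and C5 have to be made and broken in `CO[C@@:8]1(C)[CH:6]=[CH:4][CH2:5]1>>CO/[C:8](C)=[CH:6]/[CH:4]=[CH2:5]`, and how high is the barrier of this step?

The step drawn here, read from left to right, is an electrocyclic ring opening of a cyclobutene.

The one bond that breaks is C8-C5, a single bond of the ring. C8-C6 rises to a double bond, C4-C5 rises to a double bond, and C6-C4 drops to a single bond. The list of changes holds no bond between two atoms that are unbonded in the reactant, and the step has one reactant and one product, made of the same atoms.

The reactant is a four-membered carbocycle with C8, C6, C4 and C5 in its ring, read round in that order: C8 is joined to C6, C6 to C4 by the ring's one double bond, C4 to C5, and C5 back to C8. C8 has four bonds to atoms other than hydrogen: two to the ring atoms C6 and C5, one to the oxygen of a methoxy group and one to a methyl group. It is the one stereocentre drawn in the reactant. C6 and C4 are the two alkene carbons of the ring, and each bears one hydrogen. C5 is a methylene carbon that links C4 to C8, so the bond that breaks joins the carbon with the two groups to the methylene carbon.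

The product is an open chain of four carbons with a double bond at each end. C8 is now an alkene carbon that bears the methoxy and methyl groups, and C5 is a methylene end. Across C8-C6 the drawn structure puts the methoxy oxygen and C4 on opposite sides.

Geometries from B3LYP-D3(BJ)/def2-SVP; on them electronic energies in the gas phase, barriers from the reactant at its lowest located minimum. -1.4 kcal/mol: by so much this step's barrier moves from B3LYP-D3(BJ)/def2-SVP, 26.5 kcal/mol, to B3LYP-D3(BJ)/def2-TZVP, 25.1 kcal/mol. Among the 208 steps of its class computed alike the median move is -2.1 kcal/mol; between -2.4 kcal/mol and -1.6 kcal/mol lie eight of ten: this step lies over the upper end of that span. What to allow for on a next step of this class computed alike: 0.5 kcal/mol around the barrier at B3LYP-D3(BJ)/def2-SVP with the class's median added, as in eight of ten or more of these steps. Tried on this step: 24.4 kcal/mol expected, 25.1 kcal/mol found at B3LYP-D3(BJ)/def2-TZVP: off by 0.7 kcal/mol, outside the allowance.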